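`COC(=O)[C:7]1=[C:5](OC)[C@@H:3]2CC[C@H:8]1[C:4]2=[O:2]>>COC(=O)[C:7]1=[CH:8]CC[CH:3]=[C:5]1OC.[C-:4]#[O+:2]`

`CC[C:7]1=[C:5](OC)[C@H:3]2CC[C@@H:8]1[C:4]2=[O:2]>>CC[C:7]1=[CH:8]CC[CH:3]=[C:5]1OC.[C-:4]#[O+:2]`

The pair shown is made of two reactions of a single class: from left to right as drawn, a cheletropic loss of carbon monoxide from a cyclic ketone to a diene each time.

Common to the methoxycarbonyl member and the ethyl member is the skeleton of the left-hand side: a bicyclic ketone in which a one-carbon carbonyl bridge spans a six-membered carbocycle, with a methoxy group on the ring double bond. In labels, C4 bears O2 and links the bridgeheads C3 and C8, the ring double bond is C5-C7, and the methoxy group stands on C5. The right-hand side of each member holds two molecules: a monocyclic six-membered diene and carbon monoxide. The carbon monoxide is made up of C4 and O2. Two bonds of the left-hand side are gone on the right, C3-C4 and C8-C4. C3-C5 rises to a double bond, as does C7-C8, and C5-C7 drops to a single bond. C4-O2, drawn double on the left, is drawn triple on the right. The one group that is changed stands on C7 on both sides: a methoxycarbonyl group in the methoxycarbonyl member, an ethyl group in the ethyl member. C7 is an end of both C5-C7 and C7-C8, so the group sits on an atom whose bonds change. C5 and C8 are the ring neighbours of C7. On the left-hand side, C3 and C4 are each two bonds from C7.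

Right-hand side less left-hand side, taken between the separate, relaxed molecules of the two sides: that is either member's reaction energy; neither the kind of energy nor the level changes: each number is an electronic reaction energy at B3LYP-D3(BJ)/def2-SVP; lower means further towards the negative; at 1.0 kcal/mol or less apart, two reaction energies are too close to call; in the solvent model no structure is relaxed again: reactants and products stand as optimised in the gas phase.

The methoxycarbonyl member's reaction energy in the gas phase amounts to 15.3 kcal/mol, the ethyl member's to 7.8 kcal/mol, so that the ethyl member lies 7.5 kcal/mol lower.

In a conductor-like polarizable continuum model of acetonitrile the methoxycarbonyl member shows a reaction energy of 15.2 kcal/mol, the ethyl member one of 10.4 kcal/mol; the two differ by 4.8 kcal/mol, with the ethyl member the lower.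

Run the ethyl member's reaction forwards and the methoxycarbonyl member's backwards, on paper: the energy of that exchange is the ethyl member's reaction energy less the methoxycarbonyl member's.

From the gas phase to the conductor-like model of acetonitrile, -0.1 kcal/mol is the shift of the methoxycarbonyl member's reaction energy and +2.6 kcal/mol that of the ethyl member's; the difference between the two changes by 2.7 kcal/mol, from -7.5 kcal/mol to -4.8 kcal/mol.

Within the class (320 counted pairs from 264 reactions), signs aside, the median is 2.3 kcal/mol for a reaction energy's shift and 0.4 kcal/mol for a difference's change, and 0.9 kcal/mol bounds the change in eight pairs out of ten; a lower member is named in the gas phase in 192 pairs; in the conductor-like model of acetonitrile that member stays lower in 175, gives way in none, and the call is too close in 17; this pair was itself counted.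

If a further pair from the class is to be judged, take the difference as it stands in the gas phase and use that value in the conductor-like model of acetonitrile: eight pairs out of ten stay within 0.9 kcal/mol; the lower member stays the lower in 175 of 192 pairs that can be ranked; one reaction energy alone shifts by 2.3 kcal/mol in the median, at least double the 0.4 kcal/mol of a difference; the 0.9 kcal/mol reflects how the differences scatter, not how accurate the continuum model is.

In this pair the difference changes by 2.7 kcal/mol, outside the rule's 0.9 kcal/mol; the ranking is the same both times: the ethyl member lies lower in the gas phase and in the conductor-like model of acetonitrile.

How often such an estimate holds was counted on some computed cases of the class; for further cases it may hold less often.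

B3LYP-D3(BJ)/def2-SVP puts the gas-phase reaction energies too high: on the same geometries ωB97M-V/def2-TZVP gives +9.8 kcal/mol for the methoxycarbonyl member and +4.5 kcal/mol for the ethyl member.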